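Start with what the drawings show, and claim nothing beyond them. The trifluoromethoxy member is drawn as `CC(=O)/[CH:5]=[N+:8](\C)[CH2-:4].C/[CH:7]=[CH:6]\OC(F)(F)F>>CC(=O)[C@@H:5]1[N:8](C)[CH2:4][C@@H:7](C)[C@H:6]1OC(F)(F)F`, and the cyanomethyl member as `C/[N+:8]([CH2-:4])=[CH:5]\[C:1](C)=O.C/[CH:7]=[CH:6]\CC#N>>C[N:8]1[CH2:4][C@@H:7](C)[C@@H:6](CC#N)[C@@H:5]1[C:1](C)=O`. Both begin from `[CH2-:4]/[N+:8](C)=[CH:5]/[C:1](C)=O`, which has a methylene end at C4, a methyl group on N8 and an acetyl group on C5. The partners are `C/[CH:7]=[CH:6]\OC(F)(F)F` and `C/[CH:7]=[CH:6]\CC#N`. Each carries a methyl group on C7, and they differ only in the group on C6: trifluoromethoxy in one, cyanomethyl in the other.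

Where does that group stand relative to the reacting atoms? It stands directly on one of them. C5-C6 forms at C6, C4-C7 forms at C7, and C6-C7 drops to a single bond, as does C5-N8. The product in each member holds a five-membered ring containing N8.

What has to be known? How high is the barrier in each member? Does a change on C6 reach C5-C6 alone, or C4-C7 as well? Does the step end at the same depth?

The barrier comes first, and it needs a stated footing. For every number from here on, unless something else is named, an energy here is an electronic energy at ωB97M-V/def2-TZVP on geometries from B3LYP-D3(BJ)/def2-SVP in the gas phase and a barrier is counted from the separated molecules. For this pair, going from the cyanomethyl member to the trifluoromethoxy member raises the barrier in electronic energy above the separated molecules at ωB97M-V/def2-TZVP//B3LYP-D3(BJ)/def2-SVP in the gas phase by 2.7 kcal/mol, from 2.3 kcal/mol to 5.0 kcal/mol.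

A pair of barriers leaves the saddle points themselves unexamined. Each member has an exo transition state, with the acetyl carbonyl group s-cis to the reacting C5-N8 double bond. Where on the path does each one stand? In the calculation, the transition state is early in both members.

The group stands on C6. The bond to ask about is therefore C5-C6, and then C4-C7. For any statement on how far a bond has come, the bond orders are of Wiberg's kind, in the IAO basis, at B3LYP-D3(BJ)/def2-SVP. Bond by bond, the two members are about the same in the mean share of their change in bond order that the two forming bonds have made, the share of its change in bond order that C5-C6 has made and the share of its change in bond order that C4-C7 has made, all at the transition state.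

How evenly do the two bonds change? The trifluoromethoxy member shows a synchronicity of 0.85 at the transition state of the trifluoromethoxy member, and the cyanomethyl member shows a synchronicity of 0.80 at the transition state of the cyanomethyl member.

Where does the step end? Here the calculation has it that the reaction energy in electronic energy between the separate, relaxed molecules of the two sides at ωB97M-V/def2-TZVP//B3LYP-D3(BJ)/def2-SVP in the gas phase for the cyanomethyl member, -62.5 kcal/mol, and that for the trifluoromethoxy member, -61.5 kcal/mol, are about the same.

One check remains for a sceptic: how much of the barrier effect hangs on the method? At the level of the geometries, the barrier in electronic energy above the separated molecules at B3LYP-D3(BJ)/def2-SVP in the gas phase for the trifluoromethoxy member, 0.6 kcal/mol, is higher than that for the cyanomethyl member, -1.8 kcal/mol.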